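I begin with the bonds in `C/[N+:5]([O-:4])=[CH:1]/C1CC1.C1CC1[C:6]#[CH:8]>>C[N:5]1[O:4][CH:8]=[C:6](C2CC2)[C@@H:1]1C1CC1`. C1-C6 and O4-C8 have to form. C1-N5 drops to a single bond. C6-C8 is drawn triple on the left and double on the right. No atom pair comes apart. The positive charge on N5 and the negative charge on O4 are gone in the drawn product. The new ring holds five atoms: C1, C6, C8, O4 and N5. N5 keeps its methyl group, and C1 and C6 each keep a cyclopropyl ring.

As drawn, from left to right, this step is a 1,3-dipolar cycloaddition of a nitrone to an alkyne.

Now I ask about the climb. How high is the barrier of this step? Which kind of energy do I quote for it? From which zero do I count? I fix my convention now: read every energy as electronic energy at ωB97M-V/def2-TZVP on geometries from B3LYP-D3(BJ)/def2-SVP in the gas phase unless the sentence names something else, and every barrier as measured from the separated molecules.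

I start with the bare electronic energy, where the calculation gives a 15.3 kcal/mol barrier above the separated molecules, in electronic energy at ωB97M-V/def2-TZVP//B3LYP-D3(BJ)/def2-SVP in the gas phase. I take one kind of energy at a time from here. Zero-point energy is my next stop, and the saddle point stands at a 16.4 kcal/mol barrier above the separated molecules, in electronic energy with zero-point energy at ωB97M-V/def2-TZVP//B3LYP-D3(BJ)/def2-SVP in the gas phase.

The enthalpy of activation is the enthalpy of the transition state minus the enthalpy of the starting point.

For this step I write down a 15.9 kcal/mol barrier above the separated molecules, in enthalpy at ωB97M-V/def2-TZVP//B3LYP-D3(BJ)/def2-SVP in the gas phase. Free energy is my next stop, with a 29.4 kcal/mol barrier above the separated molecules, in free energy (harmonic, 1 atm) at ωB97M-V/def2-TZVP//B3LYP-D3(BJ)/def2-SVP in the gas phase. I note the shift as well: going from electronic energy to free energy (harmonic, 1 atm) at B3LYP-D3(BJ)/def2-SVP in the gas phase raises the barrier, counted from the separated molecules, by 14.1 kcal/mol. Then I turn to the low modes. Treated after Grimme, they give a 29.9 kcal/mol barrier above the separated molecules, in free energy (low modes after Grimme, 1 atm) at ωB97M-V/def2-TZVP//B3LYP-D3(BJ)/def2-SVP in the gas phase. The standard state remains. I change it for both treatments and get a 27.5 kcal/mol barrier above the separated molecules, in free energy (harmonic, 1 M) at ωB97M-V/def2-TZVP//B3LYP-D3(BJ)/def2-SVP in the gas phase and a 28.0 kcal/mol barrier above the separated molecules, in free energy (low modes after Grimme, 1 M) at ωB97M-V/def2-TZVP//B3LYP-D3(BJ)/def2-SVP in the gas phase.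

Now I move the zero. The two partners also form a complex, and that minimum is a starting point of its own. From there I have a 21.4 kcal/mol barrier above the complex of the two partners, in electronic energy at ωB97M-V/def2-TZVP//B3LYP-D3(BJ)/def2-SVP in the gas phase. I also take the same count for the Grimme treatment, which comes out as a 23.5 kcal/mol barrier above the complex of the two partners, in free energy (low modes after Grimme, 1 atm) at ωB97M-V/def2-TZVP//B3LYP-D3(BJ)/def2-SVP in the gas phase.

What separates the two zeros? I look at that gap on its own. Counted from the complex of the two partners the barrier in electronic energy at B3LYP-D3(BJ)/def2-SVP in the gas phase is 8.1 kcal/mol higher than counted from the separated molecules. One caution: in a basis of this size each partner borrows the other's basis functions once the two are close, which lowers the complex and the transition state by a few kcal/mol against the separated molecules (basis-set superposition).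

I turn to where the step leads. The path ends with a reaction energy between the minima at the two ends of the path, in electronic energy at B3LYP-D3(BJ)/def2-SVP in the gas phase that comes to -39.0 kcal/mol. I finish with a reaction energy between the minima at the two ends of the path, in electronic energy at ωB97M-V/def2-TZVP//B3LYP-D3(BJ)/def2-SVP in the gas phase that comes to -41.2 kcal/mol.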